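`O=[N+]([O-])c1ccc(/[CH:9]=[CH:8]/[O:1][CH2:6][CH:4]=[CH2:3])cc1`

The bonds to be made and broken are C9-C3, which forms, and O1-C6, which breaks, in the step `O=[N+]([O-])c1ccc(/[CH:9]=[CH:8]/[O:1][CH2:6][CH:4]=[CH2:3])cc1>>O=[N+]([O-])c1ccc([C@H:9]([CH2:3][CH:4]=[CH2:6])[CH:8]=[O:1])cc1`. The step drawn here, read from left to right, is a Claisen-type [3,3]-sigmatropic rearrangement of an allyl vinyl or allyl aryl ether, sulfide or amine. Along the chain of the reactant, C9 carries the benzene ring with its nitro group and is double-bonded to C8; C8 is bonded to O1, O1 to the methylene carbon C6, C6 to C4, and C4 is double-bonded to the terminal methylene carbon C3. The atoms to be joined, C9 and C3, are the two ends of this chain of six atoms, and the bond to be cut lies at its middle. On the product side, C8-O1 rises to a double bond, C6-C4 rises to a double bond, C9-C8 drops to a single bond and C4-C3 drops to a single bond. O1 ends up in an aldehyde group on C8, and C9 carries four different groups: hydrogen, the benzene ring, the aldehyde group and the new allyl chain. The drawing fixes these changes and leaves their timing and their cost open.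

For the energies that come next, the level is B3LYP-D3(BJ)/def2-SVP in the gas phase, the energies are given in electronic energy and a barrier is counted from the minimum at the reactant end of the path, unless something else is named. For the bonds, the bond orders are of Wiberg's kind, in the IAO basis. Where does the transition state lie? The transition state lies at 38% of the stretch of the path in which the bonds change. In the calculation, the reacting atoms C9, C8, O1, C6, C4 and C3 form a ring of six atoms at the transition state, and that ring is a chair. How high is it? The calculation gives a barrier of 26.3 kcal/mol in electronic energy above the minimum at the reactant end of the path at B3LYP-D3(BJ)/def2-SVP in the gas phase. Beside that figure stands a barrier of 31.2 kcal/mol in electronic energy above the minimum at the reactant end of the path at ωB97M-V/def2-TZVP//B3LYP-D3(BJ)/def2-SVP in the gas phase.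

Do C9-C3 and O1-C6 change together or one after the other? Along the path O1-C6 changes before C9-C3. Where on the way does each of the two reach the midpoint of its change? O1-C6 has made half of its change by 33% of the stretch of the path in which the bonds change, and C9-C3 has made half of its change by 56% of that stretch. How do C9-C3 and O1-C6 stand at the transition state? At the transition state, O1-C6 is further along than C9-C3. What position does that give the transition state as a whole? At the transition state the two forming and breaking bonds stand, on average, at 43% of their change in bond order; under 40% counts as early and over 60% as late, so it is central; the per cent of the stretch measures something else, the place on the way. The path has a single stage.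

The atoms to watch next are the pairs C9, C3 and O1, C6. At 51% of the stretch of the path in which the bonds change, the electronic energy at B3LYP-D3(BJ)/def2-SVP in the gas phase is 24.3 kcal/mol above the minimum at the reactant end of the path, with C9-C3 at 2.24 Å (bond order 0.43), O1-C6 at 2.13 Å (0.22). Staying with C9-C3 and O1-C6, at 98% of that stretch the energy is -1.1 kcal/mol, with C9-C3 at 1.62 Å (bond order 0.91), O1-C6 at 2.55 Å (0.02). From the point at 98% of that stretch the energy has 9.6 kcal/mol yet to fall to the minimum at the product end of the path. The step has a reaction energy that comes to -10.7 kcal/mol in electronic energy between the minima at the two ends of the path at B3LYP-D3(BJ)/def2-SVP in the gas phase.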